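Which groups sit on the reacting atoms in `CO[C:7]1=[N:5][C@H:1](c2cc(F)cc(F)c2)[CH2:2]1>>CO[C:7](/[N:5]=[CH:1]/c1cc(F)cc(F)c1)=[CH2:2]`? C7 carries a methoxy group through its oxygen and is double-bonded to N5. C1 carries one hydrogen and a difluorophenyl group, and a single bond joins it to N5. C2 is a methylene group with two hydrogens, and it links C1 to C7.

What do these atoms make as drawn? The reactant holds a four-membered ring of three carbons and one nitrogen, with one double bond inside it. The methoxy group and the difluorophenyl group both stand outside that ring. C1 is the one stereocentre of the reactant.

Which bonds must change to reach `[CH2:2]=[C:7](/[N:5]=[CH:1]/c1cc(F)cc(F)c1)OC`? Set the two drawings side by side. C2-C1 breaks, so the four-membered ring opens. C7-N5 drops to a single bond. N5-C1 rises to a double bond. C2-C7 rises to a double bond. No new pair of atoms becomes bonded: one bond is lost, and the other three only change their order.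

What stands at the end of the step? An open chain runs from C2 through C7 and N5 to C1, with a double bond at each end and a single bond in the middle. C2 is now a methylene end on C7. C7 keeps its methoxy group, and C1 keeps its hydrogen and its difluorophenyl group. The stereocentre at C1 is gone.

How high is the saddle point between these two structures?

No structure was relaxed in a solvent: each number there rests on single points at the gas-phase geometries and is set against the gas phase; energies are electronic, at B3LYP-D3(BJ)/def2-SVP, the barrier counted from the minimum at the reactant end of the path; 0.5 kcal/mol or less counts as about the same. For opening the ring, the calculation gives a barrier of 29.5 kcal/mol in the gas phase.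

The conductor-like model raises the barrier by 0.8 kcal/mol in acetonitrile and raises it by 0.4 kcal/mol in toluene: the second counts as about the same as in the gas phase. SMD raises the barrier by 1.7 kcal/mol in acetonitrile and raises it by 1.1 kcal/mol in toluene. The two continuum models part most for acetonitrile: SMD gives a barrier 0.9 kcal/mol higher than the conductor-like model.

Charges are IAO charges. The labelled atoms are C1, the ring carbon bearing the difluorophenyl group, C2, the ring methylene carbon, N5, the ring nitrogen, and C7, the ring carbon bearing the methoxy group; at them C2-C1 breaks, C2-C7 and N5-C1 each rise to a double bond, and C7-N5 drops to a single bond. At the transition state the labelled atoms bear about as much charge, signs aside, as at the reactant end of the path. Of every 100 steps computed alike whose labelled atoms bear about as much charge, signs aside, at the transition state, acetonitrile in the conductor-like model lowers the barrier in 51, leaves it about the same in 33 and raises it in 16: this step is one of the 16 with the higher barrier; in SMD acetonitrile raises this step's barrier.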